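What stays the same in both reactions is the ring and what happens to it, drawn here for the trimethylsiloxy member, `C[Si](C)(C)O[C:5]1=[CH:7][C@@H:1](C)[S:4](=O)(=O)[CH2:8]1>>C[Si](C)(C)O[C:5](/[CH:7]=[CH:1]/C)=[CH2:8].O=[S:4]=O`, and for the 4-pyridyl member, `C[C@H:1]1[CH:7]=[C:5](c2ccncc2)[CH2:8][S:4]1(=O)=O>>C/[CH:1]=[CH:7]/[C:5](c1ccncc1)=[CH2:8].O=[S:4]=O`. In each one, C1-S4 and C8-S4 break in the same step, sulfur dioxide leaves, and an open chain remains. C1-C7 rises to a double bond and C5-C8 rises to a double bond, while C7-C5 drops to a single bond. The methyl group stays on C1 throughout.

What changes is one group on C5: a trimethylsiloxy group, tied on through oxygen, in one member, and a 4-pyridyl ring, tied on through carbon, in the other. C5 itself loses no neighbour. It is bonded to C8, one of the two carbons that give up sulfur; the other, C1, is reached through C7. The group therefore sits right next to one of the carbons that loses a bond.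

A chemist who wants either diene out of its ring asks what the swap does. How high is the barrier in each member? Does the group reach C8-S4 alone, or does C1-S4 answer as well?

Start with the energies. What follows is electronic energy at ωB97M-V/def2-TZVP on geometries from B3LYP-D3(BJ)/def2-SVP in the gas phase, with each barrier counted from the reactant at its lowest located minimum, wherever nothing else is named. On the two barriers, going from the trimethylsiloxy member to the 4-pyridyl member raises the barrier in electronic energy above the reactant at its lowest located minimum at ωB97M-V/def2-TZVP//B3LYP-D3(BJ)/def2-SVP in the gas phase by 3.1 kcal/mol, from 29.4 kcal/mol to 32.5 kcal/mol.

Now the transition states, one bond at a time. By bond order is meant the Wiberg bond order in the IAO basis, at B3LYP-D3(BJ)/def2-SVP. At C8-S4, the bond beside the group, the share of its change in bond order that C8-S4 has made at the transition state of the 4-pyridyl member, 43%, is larger than that at the transition state of the trimethylsiloxy member, 34%. Then at C1-S4, beyond C7, the share of its change in bond order that C1-S4 has made at the transition state of the trimethylsiloxy member, 60%, and that at the transition state of the 4-pyridyl member, 62%, are about the same. Comparing the two bonds within one member, at the transition state of the trimethylsiloxy member, C1-S4 is further along than C8-S4.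

How far has the pair come overall? The mean share of their change in bond order that the two breaking bonds have made at the transition state of the 4-pyridyl member, 53%, is larger than that at the transition state of the trimethylsiloxy member, 47%. And how evenly do the two bonds go? The synchronicity at the transition state of the trimethylsiloxy member, 0.72, is smaller than that at the transition state of the 4-pyridyl member, 0.82. Where on the path does the saddle point stand? The transition state is central in both members.

What about the end of the step, with sulfur dioxide gone and the diene free? The reaction energy in electronic energy between the separate, relaxed molecules of the two sides at ωB97M-V/def2-TZVP//B3LYP-D3(BJ)/def2-SVP in the gas phase for the 4-pyridyl member, 17.7 kcal/mol, is higher than that for the trimethylsiloxy member, 16.6 kcal/mol.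

One check remains, on the two barriers at the level used for the geometries. The barrier in electronic energy above the reactant at its lowest located minimum at B3LYP-D3(BJ)/def2-SVP in the gas phase for the trimethylsiloxy member, 15.1 kcal/mol, is lower than that for the 4-pyridyl member, 19.9 kcal/mol.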